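`C=CC[N:2]=[N+:5]=[N-:4].c1coc([C:8]#[CH:9])n1>>C=CC[n:2]1[n:5][n:4][c:8](-c2ncco2)[cH:9]1`

`C=CC[N:2]=[N+:5]=[N-:4].Fc1ccccc1[C:8]#[CH:9]>>C=CC[n:2]1[n:5][n:4][c:8](-c2ccccc2F)[cH:9]1`

Taken from left to right as drawn, each of the two reactions is a 1,3-dipolar cycloaddition of an azide to an alkyne.

The single change between the two structures is the group on C8: the oxazol-2-yl member has an oxazol-2-yl group there, the 2-fluorophenyl member a 2-fluorophenyl group. Each left-hand side holds two molecules. Both members start from the azide, an allyl chain on N2 and then the linear chain N2, N5, N4, with a formal positive charge on N5 and a formal negative charge on N4. In the alkyne, C8 is triple-bonded to C9, and C9 carries a hydrogen. Each right-hand side holds one molecule, a triazole whose ring of five atoms runs N2, N5, N4, C8, C9 and back to N2. The right-hand side has two bonds that the left-hand side lacks: N2-C9 and N4-C8. Gone are the triple bond C9-C8, the double bond N2-N5 and the formal charges; C9 and C8 stay joined as ring atoms, and so do N2 and N5. The changed group sits directly on C8, an atom whose bonds change: on the left-hand side on an alkyne carbon, on the right-hand side on a triazole carbon bonded to N4 and C9. In the oxazol-2-yl member, the carbon bonded to C8 stands between the oxygen and the nitrogen of the oxazole ring. In the 2-fluorophenyl member, the fluorine stands further off, on the ring carbon next to the one bonded to C8.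

The same structures, those optimised at B3LYP-D3(BJ)/def2-SVP, are used at both levels; for both members the reaction energy is taken between the separate, relaxed molecules of the two sides, right-hand side less left-hand side; neither the kind of energy nor the medium changes: each number is an electronic reaction energy in the gas phase; reaction energies are ranked with their signs, the more negative being the lower, and not ranked at 1.0 kcal/mol or less apart.

The reaction energies at M06-2X/def2-TZVP are -75.8 kcal/mol (the oxazol-2-yl member) and -74.6 kcal/mol (the 2-fluorophenyl member); the oxazol-2-yl member's reaction energy is the lower of the two, by 1.2 kcal/mol.

For the reaction energy at ωB97M-V/def2-TZVP the calculation returns -78.9 kcal/mol for the oxazol-2-yl member and -77.7 kcal/mol for the 2-fluorophenyl member: the oxazol-2-yl member is lower in reaction energy by 1.2 kcal/mol.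

On paper, the 2-fluorophenyl member's reaction forwards and the oxazol-2-yl member's backwards add up to an exchange, whose energy is the 2-fluorophenyl member's reaction energy less the oxazol-2-yl member's.

The oxazol-2-yl member's reaction energy shifts by -3.1 kcal/mol between M06-2X/def2-TZVP and ωB97M-V/def2-TZVP; the 2-fluorophenyl member's shifts by -3.1 kcal/mol; the difference is +1.2 kcal/mol both times: unchanged to the tenth.

Within the class (697 counted pairs from 504 reactions), the median shift of a reaction energy is 3.5 kcal/mol in size, the median change of a difference 0.2 kcal/mol; eight in ten differences change by 0.4 kcal/mol or less; ranking is possible at M06-2X/def2-TZVP for 469 pairs: at ωB97M-V/def2-TZVP the ranking comes out the same in 432, opposite in none, too close to call in 37; this pair was itself counted for the class.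

On a further pair from this class, the difference at M06-2X/def2-TZVP serves as the estimate at ωB97M-V/def2-TZVP, to within 0.4 kcal/mol eight times out of ten; the ranking is kept in 432 of 469 ranked pairs; single reaction energies are shifted at least twice as much, 3.5 kcal/mol against 0.2 kcal/mol in the median; whether either level is right in itself, these counts do not say.

In this pair the difference is the same to the tenth at both settings, within the rule's 0.4 kcal/mol; at M06-2X/def2-TZVP as at ωB97M-V/def2-TZVP, the lower reaction energy belongs to the oxazol-2-yl member.

How often such an estimate holds was counted on some computed cases of the class; for further cases it may hold less often.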